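Let us begin with what the forecaster could see, and what not. It saw the drawn reactant `C1CC1[C:2]([O:6][CH2:7][CH:4]=[CH2:9])=[CH2:3]`, the drawn product `C1CC1[C:2](=[O:6])[CH2:3][CH2:9][CH:4]=[CH2:7]`, the bonds that change, and the word boat for a ring of six reacting atoms. It saw no energy, no length and no bond order from the calculation.

What do you read off the drawings yourself? C2 carries a cyclopropyl group, the ether oxygen O6 and a double bond to the methylene end C3. O6 is joined to C7, and the allyl chain runs on through C4 to the methylene end C9. C3-C9 forms. O6-C7 breaks. C2-O6 rises to a double bond, and so does C7-C4. C3-C2 drops to a single bond, and C4-C9 does likewise. The cyclopropyl ring stays as drawn on both sides.

How did the forecaster get from there to a barrier? The forecaster reasoned that the electrons shift around the six atoms in one cyclic movement. It expected the cyclopropyl group on C2 to act as a weak donor, and it thought that this would take only a small amount off the barrier. The forecaster argued that the boat would set the two allyl fragments eclipsed over one another, and it expected this to cost something against a chair. The forecaster concluded from these points what the free energy barrier should be.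

And the geometry? The forecaster pictured the new carbon-carbon bond as still long at the saddle point. It thought that the carbon-oxygen bond would be stretched by a smaller amount. The forecaster judged that the saddle point should lie in the middle of the path.

Now to the calculation, beginning with the geometry. The optimised saddle point has a single imaginary frequency of 434i cm-1, and it shows C3-C9 at 2.42 Å at the transition state. On this distance, the forecast of 2.30 Å for C3-C9 is 0.12 Å shorter than the calculated value and counts as a hit. What about the bond to oxygen? The path starts with O6-C7 at 1.42 Å at the reactant end of the path, and the saddle point has O6-C7 at 1.93 Å at the transition state. The forecast of 1.95 Å for O6-C7 is 0.02 Å longer than the calculated value and counts as a hit.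

How far along are the two bonds? A convention is needed here: by bond order is meant the Wiberg bond order in the IAO basis, by charge the IAO charge, at B3LYP-D3(BJ)/def2-SVP. In these terms C3-C9 stands at 29% of its change in bond order at the transition state, while O6-C7 stands at 55% of its change in bond order. Also, on average the two forming and breaking bonds stand at 42% of their change in bond order. As to where the saddle point lies, the blind forecast that the transition state would be central holds: the saddle point is central.

How high is the climb? You need the convention for energies: the level is ωB97M-V/def2-TZVP//B3LYP-D3(BJ)/def2-SVP in the gas phase and the energies are given in free energy (harmonic, 1 atm), unless something else is named; a barrier is counted from the reactant at its lowest located minimum. The calculation finds a barrier in free energy (harmonic, 1 atm) above the reactant at its lowest located minimum at ωB97M-V/def2-TZVP//B3LYP-D3(BJ)/def2-SVP in the gas phase that comes to 33.4 kcal/mol. For the height, the blind forecast of 35.0 kcal/mol for the barrier in free energy (harmonic, 1 atm) above the reactant at its lowest located minimum at ωB97M-V/def2-TZVP//B3LYP-D3(BJ)/def2-SVP in the gas phase lies 1.6 kcal/mol over the calculated value and counts as a hit.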